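Let us put the two ethers on the board, the 3-pyridyl member `C=COC/C=C\c1cccnc1` and the cyanomethyl member `C=COC/C=C\CC#N`. With labels, the first of them reacts as `c1cncc(/[CH:5]=[CH:8]\[CH2:7][O:1][CH:9]=[CH2:3])c1>>c1cncc([C@H:5]([CH2:3][CH:9]=[O:1])[CH:8]=[CH2:7])c1`, and the same labels serve for the second. Both carry a vinyl group, C3 and C9, on O1. O1 also holds C7, a methylene joined to the double bond C8-C5. The two differ in one group, and it stands on C5. In the 3-pyridyl member the ring is bonded straight to C5; in the cyanomethyl member a methylene stands between C5 and the cyano group. C5 gains a bond: C3-C5 forms and O1-C7 breaks in the same step. C9-O1 rises to a double bond, C3-C9 drops to a single bond, C7-C8 rises to a double bond and C8-C5 drops to a single bond. The reacting atoms form a ring of six atoms, a chair in both members.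

What does the one change do to the barrier? The forecaster pictured partial positive and radical-like character at the C5 end of the allyl fragment. The forecaster reasoned that a group able to delocalize that character would lower the barrier. The 3-pyridyl ring should spread charge and unpaired spin over its pi system. The forecaster judged that this would outweigh the conjugation that the ring lends to the reactant. The cyano group should pull electron density away from C5 and offer no delocalization in return. The forecaster concluded that the 3-pyridyl member would have the lower barrier, and it guessed the size of the gap.

Barriers are counted from the reactant at its lowest located minimum; unless something else is named they are given in electronic energy, in the gas phase, at ωB97M-V/def2-TZVP//B3LYP-D3(BJ)/def2-SVP. The blind forecast that the 3-pyridyl member would have the lower barrier does not hold: the barrier in electronic energy above the reactant at its lowest located minimum at ωB97M-V/def2-TZVP//B3LYP-D3(BJ)/def2-SVP in the gas phase for the 3-pyridyl member, 36.1 kcal/mol, is higher than that for the cyanomethyl member, 33.3 kcal/mol. On the margin, the blind forecast of 2.0 kcal/mol for the gap by which the 3-pyridyl member would lie below the other, both barriers taken in electronic energy above the reactant at its lowest located minimum at ωB97M-V/def2-TZVP//B3LYP-D3(BJ)/def2-SVP in the gas phase, came out 4.8 kcal/mol too large. Going from one member to the other, the barrier in electronic energy above the reactant at its lowest located minimum at ωB97M-V/def2-TZVP//B3LYP-D3(BJ)/def2-SVP in the gas phase of the 3-pyridyl member lies 2.8 kcal/mol above that of the cyanomethyl member.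

Now the saddle points. We start at C5, the atom that carries the group. C3-C5 at the transition state of the 3-pyridyl member, 2.41 Å, is longer than that bond at the transition state of the cyanomethyl member, 2.36 Å. Then the carbon-oxygen bond at C7: O1-C7 at the transition state of the cyanomethyl member, 1.91 Å, is shorter than that bond at the transition state of the 3-pyridyl member, 1.98 Å.

Before we ask how far the bonds have come, a word on the yardstick: the bond orders are of Wiberg's kind, in the IAO basis, at B3LYP-D3(BJ)/def2-SVP. Taking the two bonds as a pair, the mean share of their change in bond order that the two forming and breaking bonds have made at the transition state of the cyanomethyl member, 42%, and that at the transition state of the 3-pyridyl member, 45%, are about the same. Within each member we compare them. At the transition state of the 3-pyridyl member, C3-C5 is less advanced than O1-C7, and O1-C7 is further along than C3-C5 at the transition state of the cyanomethyl member. How evenly do they change? The synchronicity at the transition state of the 3-pyridyl member, 0.66, is smaller than that at the transition state of the cyanomethyl member, 0.74. Where on the path do the saddle points sit? The transition state is central in both members.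

Both steps end at an aldehyde with a vinyl group on C5, `C=C[C@@H](CC=O)c1cccnc1` and `C=C[C@@H](CC#N)CC=O`. For these two, the reaction energy in electronic energy between the separate, relaxed molecules of the two sides at ωB97M-V/def2-TZVP//B3LYP-D3(BJ)/def2-SVP in the gas phase for the 3-pyridyl member, -14.5 kcal/mol, is higher than that for the cyanomethyl member, -19.7 kcal/mol.

Does the O1-C7 distance at the transition state go along with the barrier here?

In this pair the lower barrier in electronic energy above the reactant at its lowest located minimum at ωB97M-V/def2-TZVP//B3LYP-D3(BJ)/def2-SVP in the gas phase goes with the shorter O1-C7 distance at the transition state.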